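`CN(C)[C:4]([O:8][CH2:2][C:9](c1ccncc1)=[CH2:1])=[S:3]`

Notes to self on this one. The ring where the bonds change has six atoms at the transition state: S3, C4, O8, C2, C9 and C1. Here is the step: `CN(C)[C:4]([O:8][CH2:2][C:9](c1ccncc1)=[CH2:1])=[S:3]>>CN(C)[C:4](=[O:8])[S:3][CH2:1][C:9](c1ccncc1)=[CH2:2]`. The step drawn here, read from left to right, is a [3,3] rearrangement of an O-allylic thiono compound to the S-allylic thiolo compound, drawn as one step.

Left side: one neutral molecule with no formal charges. C4 is a thiocarbonyl carbon, with S3 as its sulfur, and O8 links it to the methylene carbon C2. The alkene of this molecule is C9 and C1, with C1 as its terminal methylene.

Right side: again one neutral molecule with no formal charges, an isomer of the left one. C4 is a carbonyl carbon here, with O8 as its oxygen, and S3 links it to C1, which is the methylene carbon on sulfur in this molecule. The alkene is C9 and C2, with C2 as its terminal methylene.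

The new bond on the product side is S3-C1, a carbon-sulfur single bond. Gone from that side is O8-C2, the carbon-oxygen single bond of the left molecule. S3 is the one sulfur and O8 the one oxygen in each molecule.

A dimethylamino group sits on C4. C9 bears a pyridine ring, joined through the ring carbon opposite the ring nitrogen. C1 and C2 each carry two hydrogens on both sides.

The class is one in which one molecule becomes another; everything here is at B3LYP-D3(BJ)/def2-SVP in the gas phase, the geometries and harmonic frequencies too; both reaction energies are differences between the reactant and the product, each at its lowest located minimum, product side less reactant side. In electronic energy the reaction energy is -11.6 kcal/mol, with zero-point energy -12.2 kcal/mol: this step's correction comes to -0.6 kcal/mol. Every vibration keeps some energy even at absolute zero, its zero-point energy; no molecule is gained or lost here, so the correction reflects stiffer or softer vibrations, not more or fewer of them. Across all classes, over 14,077 computed steps in which one molecule becomes another (none larger than 26 non-hydrogen atoms), the corrections have their median at 0.0 kcal/mol; -0.9 kcal/mol to +1.8 kcal/mol holds four in five; for any such step of a class not counted here the electronic reaction energy stands as the estimate; margin 1.8 kcal/mol. In this class by itself 344 steps are counted: a median correction of -0.8 kcal/mol, with four in five from -1.0 kcal/mol to -0.7 kcal/mol; this step's own correction lies over that range. The class's rule gives a further step's reaction energy with zero-point energy as its electronic reaction energy less 0.8 kcal/mol, give or take 0.2 kcal/mol, that range's farthest reach from its median; what the margin covers is the correction's spread, not the error of a reaction energy. This step by the coarser rule: -11.6 kcal/mol unchanged, against -12.2 kcal/mol from the calculation, a gap of 0.6 kcal/mol, inside that rule's margin of 1.8 kcal/mol. With the class known, -11.6 kcal/mol less 0.8 kcal/mol comes to -12.4 kcal/mol, which leaves 0.2 kcal/mol to the computed -12.2 kcal/mol, inside the class's margin of 0.2 kcal/mol; the nearer estimate is the class's; a step beyond the end of the class's range that lies nearer the median can still lie inside the class's margin, which is that range's longer side.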